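Look at the reactant with me, `CC1(O)C[C:2](C)(N)[C:1]1(O)[OH:7]`, and read off what sits where. You see a ring of four carbon atoms. C1 is a ring carbon that carries two hydroxyl groups, one of them through O7, whose hydrogen is H7. Its ring neighbour C2 bears a methyl group and an amino group. The ring carbon on the other side of C1 holds a methyl and a hydroxyl group, and a methylene closes the ring. Now the product, `CC(O)(C[CH:2](C)N)[C:1](O)=[O:7]`: an open chain that ends in a carboxylic acid group at C1.

Which bonds have to change? The ring bond C2-C1 breaks. The bond O7-H7 breaks as well. A new bond C2-H7 forms, and C1-O7 rises to a double bond. The reacting atoms C1, O7, H7 and C2 form a ring of four atoms at the transition state.

What would you anticipate from the drawing alone? A forecaster who saw only the structures reasoned that a hydrogen shift through so small a cyclic array should be costly. It reasoned that the opening of the small ring should take something off that cost, and that the oxygen atoms on C1 should help too. The forecaster pictured the electron density staying on C2 while the ring bond stretches, and it thought that the oxygen substituents would steady a positive character on C1. The amino and methyl groups on C2 were thought to do little for a negative character there, so the hydrogen would have to catch up quickly. The forecaster therefore expected the carbon-carbon bond to change before the new bond to hydrogen. It expected both to happen in one continuous passage. The geometric demands of the hydrogen transfer should, in the forecaster's view, keep the transition state central.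

Now walk along the computed path. Two conventions come with it: energies are given in electronic energy at B3LYP-D3(BJ)/def2-SVP in the gas phase, unless something else is named, and a barrier is counted from the minimum at the reactant end of the path. Also, by bond order is meant the Wiberg bond order in the IAO basis, by charge the IAO charge.

Where do the three bonds stand on the way to the top? Keep your eye on H7 between O7 and C2: at 25% of the stretch of the path in which the bonds change the electronic energy at B3LYP-D3(BJ)/def2-SVP in the gas phase is 55.7 kcal/mol above the minimum at the reactant end of the path, with C2-H7 at 1.74 Å (bond order 0.09), O7-H7 at 1.16 Å (0.49), C2-C1 at 1.94 Å (0.56).

How high is the top itself? The calculation finds a 59.5 kcal/mol barrier in electronic energy above the minimum at the reactant end of the path at B3LYP-D3(BJ)/def2-SVP in the gas phase. A second treatment on the same geometry yields a 63.1 kcal/mol barrier in electronic energy above the minimum at the reactant end of the path at ωB97M-V/def2-TZVP//B3LYP-D3(BJ)/def2-SVP in the gas phase. On the height, the blind forecast of 46.0 kcal/mol for the barrier in electronic energy above the minimum at the reactant end of the path at B3LYP-D3(BJ)/def2-SVP in the gas phase came out 13.5 kcal/mol too low.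

And where on the path does that top sit? The blind forecast that the transition state would be central holds: judged by how far the bond changes have come, the transition state is central.

Next, look at the product side, where you can ask what is left of the old ring bond and of the old hydroxyl bond: at 72% of the stretch of the path in which the bonds change the electronic energy at B3LYP-D3(BJ)/def2-SVP in the gas phase is 17.4 kcal/mol above the minimum at the reactant end of the path, with C2-H7 at 1.09 Å (bond order 0.71), O7-H7 at 1.81 Å (0.00), C2-C1 at 2.18 Å (0.08).

Do the bonds move jointly or in turn? For the two that break, along the path O7-H7 and C2-C1 change together. Turning to the sequence of ring bond and new bond to hydrogen: the blind forecast that C2-C1 would change before C2-H7 along the path has the bond orders leaning in its favour: they put C2-C1 ahead, though the lead is not large enough on every measure for a firm call. That leaves the overall form of the profile, and there the forecast that the path would run in one stage holds: the path has a single stage.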